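As drawn, the ketene `C[C:2](=[C:1]=O)C(C)C` bears a methyl group and an isopropyl group on C2. C2 is doubly bonded to C1, the central carbon, which in turn carries the ketene oxygen. The partner `COC(=O)[CH:3]=[O:7]` is an aldehyde: C3 bears one hydrogen and a methyl ester group, and it is doubly bonded to O7. The product `COC(=O)[C@@H:3]1[O:7][C:1](=O)[C@@:2]1(C)C(C)C` is a lactone with a ring of four atoms. That ring holds C1, C2, C3 and O7, with the methyl and isopropyl groups still on C2 and the ester group still on C3, while C1 keeps its other oxygen as a carbonyl group. Both C2 and C3 are drawn as stereocentres in the product. Two bonds must form, C2-C3 and C1-O7. C2-C1 drops to a single bond, and C3-O7 drops to a single bond.

A blind forecast was made from these structures. The forecaster reasoned that both new bonds would close in a single event, with no intermediate along the way. It reasoned that C1 should be the strongly electrophilic site and that O7 should be the natural nucleophile. The forecaster expected C1-O7 to change earlier and C2-C3 to tighten only on the way down to the lactone. It expected a transition state roughly midway along the path, with C1-O7 largely made and C2-C3 still long. The forecaster expected the methyl and isopropyl groups on C2 to work against the reaction. It expected the ester group beside C3 to make the aldehyde carbon more electrophilic and to lower the barrier. The forecaster judged that a value for the barrier should come from weighing these two influences.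

The path itself can now be followed from the reactant end. The level is B3LYP-D3(BJ)/def2-SVP in the gas phase and the energies are given in electronic energy, unless something else is named; a barrier is counted from the complex of the two partners. By bond order is meant the Wiberg bond order in the IAO basis, by charge the IAO charge. Its overall form comes first. The blind forecast that the path would run in one stage holds: the path has a single stage.

The next place to inspect is the saddle point, and there the distances C2-C3 and C1-O7 are what to read. In the calculation, 34% into the stretch of the path in which the bonds change, the electronic energy at B3LYP-D3(BJ)/def2-SVP in the gas phase stands at 26.9 kcal/mol above the complex of the two partners; C2-C3 is 2.13 Å long (bond order 0.38), C1-O7 is 2.02 Å long (0.29). C1-O7 is thus less far along here than in the blind forecast, which had it largely made. For this saddle point the calculation states a barrier of 26.9 kcal/mol in electronic energy above the complex of the two partners at B3LYP-D3(BJ)/def2-SVP in the gas phase. Beside it stands a barrier of 27.9 kcal/mol in electronic energy above the complex of the two partners at ωB97M-V/def2-TZVP//B3LYP-D3(BJ)/def2-SVP in the gas phase. As for the height of the climb, the blind forecast of 21.0 kcal/mol for the barrier in electronic energy above the complex of the two partners at B3LYP-D3(BJ)/def2-SVP in the gas phase came out 5.9 kcal/mol too low.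

Where does the transition state lie? The transition state comes at 34% of the stretch of the path in which the bonds change. The blind forecast that the transition state would be central does not hold: judged by how far the bond changes have come, the transition state is early.

Do the two new bonds change together or one after the other? C2-C3 reaches half of its change at 40% of the stretch of the path in which the bonds change, and C1-O7 reaches half of its change at 47% of that stretch. The blind forecast that C1-O7 would change before C2-C3 along the path has the numbers leaning against it: they put C2-C3 ahead, though not by enough on every measure for a firm call.

What remains to look at is the ring of C1, C2, C3 and O7 as the path reaches the product end. On the computed path, 97% into the stretch of the path in which the bonds change, the electronic energy at B3LYP-D3(BJ)/def2-SVP in the gas phase stands at 13.1 kcal/mol below the complex of the two partners; C2-C3 is 1.59 Å long (bond order 0.91), C1-O7 is 1.40 Å long (0.97).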